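Bonds to make and break in `O=C1CC[N+:8](=[CH2:7])[N-:5]1.C[C:6]#[C:4]c1ccco1>>C[C:6]1=[C:4](c2ccco2)[N:5]2C(=O)CC[N:8]2[CH2:7]1`: C7-C6 and N5-C4 form, and the drawing shows no bond breaking outright. As drawn, from left to right, this step is a 1,3-dipolar cycloaddition of an azomethine imine to an alkyne.

Now the two partners, as drawn. The azomethine imine `[CH2:7]=[N+:8]1CCC(=O)[N-:5]1` is a ring of five atoms: a carbonyl carbon, two methylene carbons, then N8 and N5. N5 carries the formal negative charge and is bonded to the carbonyl carbon and to N8. N8 carries the formal positive charge, and a double bond joins it to C7, an exocyclic carbon bearing two hydrogens. The reacting unit of this partner is the three-atom chain C7, N8, N5, with C7 and N5 as its ends. The alkyne `C[C:6]#[C:4]c1ccco1` is internal: C6 bears a methyl group, and C4 bears a furan ring, attached through the ring carbon next to the furan oxygen.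

Note the pairing from the labels: C7 pairs with the methyl-bearing C6, and N5 pairs with the furan-bearing C4. In the same step, C7-N8 drops to a single bond and C6-C4 drops to a double bond. The product `C[C:6]1=[C:4](c2ccco2)[N:5]2C(=O)CC[N:8]2[CH2:7]1` has a new ring of five atoms, made of C6, C4, N5, N8 and C7, fused to the old ring through the nitrogen-nitrogen bond, and it carries no formal charges. C7 is now a ring methylene, C6 bears the methyl group, and C4 bears the furan ring and N5.

In this class two molecules meet at the saddle point; level, geometries and harmonic frequencies: B3LYP-D3(BJ)/def2-SVP; ideal gases, 298.15 K, 1 atm each; barriers count from the separated molecules. A Gibbs free energy of activation adds to the electronic barrier the changes in zero-point energy, thermal enthalpy and, times minus the temperature, entropy. The electronic barrier of this step, 6.0 kcal/mol, becomes 20.6 kcal/mol in free energy: the correction amounts to +14.6 kcal/mol. Taken alone the entropy term amounts to +14.0 kcal/mol; joining two freely moving molecules into one unit at the saddle point trades translation and rotation for vibration. Counted over 392 of the class's steps, the correction has a median of +13.9 kcal/mol; the middle four fifths reach from +12.7 kcal/mol to +15.4 kcal/mol; the step told here lies inside that range. Add 13.9 kcal/mol to a further step's electronic barrier to estimate its barrier in free energy; of the class's counted steps at least four in five lay within the margin, 1.5 kcal/mol. This step's own sum, 19.9 kcal/mol, misses the computed 20.6 kcal/mol by 0.7 kcal/mol: inside the margin.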